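`C[N+:2](=[CH2:5])[N-:6]C(=O)C(F)(F)F.C[CH:1]=[CH2:7]`

What happens to this cycloaddition when the methyl group on C1 of the alkene is replaced by a trifluoroacetyl group? You have two reactions in front of you. Here is the methyl member as drawn: `C[N+:2](=[CH2:5])[N-:6]C(=O)C(F)(F)F.C[CH:1]=[CH2:7]>>C[N:2]1[CH2:5][C@@H:1](C)[CH2:7][N:6]1C(=O)C(F)(F)F`. And here is the trifluoroacetyl member: `C[N+:2](=[CH2:5])[N-:6]C(=O)C(F)(F)F.O=C(C(F)(F)F)[CH:1]=[CH2:7]>>C[N:2]1[CH2:5][C@H:1](C(=O)C(F)(F)F)[CH2:7][N:6]1C(=O)C(F)(F)F`. Both start from the same dipole, `C=[N+](C)[N-]C(=O)C(F)(F)F`, and the alkene partner is `C=CC` in one case and `C=CC(=O)C(F)(F)F` in the other.

Read the labels with me. C5-C1 forms, and N6-C7 forms. C5-N2 drops to a single bond, and so does C1-C7. Each product holds a five-membered ring. Where does the change sit? On C1 itself, an atom that gains a bond in this step. The other alkene carbon, C7, carries hydrogens alone. That leaves three questions open for you. What does the swap do to the barrier? How do the two new bonds stand at the transition state? What sits on the reacting atoms there?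

Unless something else is named, an energy here is an electronic energy at ωB97M-V/def2-TZVP on geometries from B3LYP-D3(BJ)/def2-SVP in the gas phase and a barrier is counted from the separated molecules. Take the barrier, then: from the methyl member to the trifluoroacetyl member the barrier in electronic energy above the separated molecules at ωB97M-V/def2-TZVP//B3LYP-D3(BJ)/def2-SVP in the gas phase goes down by 11.1 kcal/mol, from 13.1 kcal/mol to 2.0 kcal/mol. Beside that, note that the barrier in electronic energy above the separated molecules at B3LYP-D3(BJ)/def2-SVP in the gas phase for the methyl member, 6.6 kcal/mol, is higher than that for the trifluoroacetyl member, -5.2 kcal/mol.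

Now look at each transition state, and make up your own mind about what you see. The transition state of the methyl member is endo, that of the trifluoroacetyl member endo and s-cis. By bond order is meant the Wiberg bond order in the IAO basis, by charge the IAO charge, at B3LYP-D3(BJ)/def2-SVP. How far have C5-C1 and N6-C7 come? The mean share of their change in bond order that the two forming bonds have made at the transition state of the methyl member, 32%, and that at the transition state of the trifluoroacetyl member, 30%, are about the same, and the transition state is early in both members. How evenly do the two bonds change? The synchronicity at the transition state of the trifluoroacetyl member, 0.70, is smaller than that at the transition state of the methyl member, 0.85. Where does each step end? The reaction energy in electronic energy between the separate, relaxed molecules of the two sides at ωB97M-V/def2-TZVP//B3LYP-D3(BJ)/def2-SVP in the gas phase for the methyl member, -45.2 kcal/mol, is lower than that for the trifluoroacetyl member, -43.7 kcal/mol.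

Back to the transition state, and to the charges. The group stands on C1. What sits on that atom? The charge on C1 at the transition state of the trifluoroacetyl member, -0.28 e, is more negative than that at the transition state of the methyl member, -0.16 e. Next come the two ends of the new bond N6-C7. At the nitrogen end, the charge on N6 at the transition state of the trifluoroacetyl member, -0.25 e, is more positive than that at the transition state of the methyl member, -0.30 e. At the carbon end, the charge on C7 at the transition state of the trifluoroacetyl member, -0.16 e, is more positive than that at the transition state of the methyl member, -0.22 e. Does the charge on C7 go along with the barrier here?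

In this pair the lower barrier in electronic energy above the separated molecules at ωB97M-V/def2-TZVP//B3LYP-D3(BJ)/def2-SVP in the gas phase goes with the less negative charge on C7 at the transition state.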